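Which bonds change in this reaction of a chlorinated four-membered ring ketone, and how high is its barrier?

The structures as drawn, `O=[C:6]1[CH2:5][C@@H:7](Cl)[CH2:9]1>>O=[C:6]=[CH2:5].Cl[CH:7]=[CH2:9]`, put a carbonyl group on C6 and a chlorine atom on C7, with a methylene group at C5 and another at C9 between them. As drawn, from left to right, this step is a [2+2] cycloreversion of a cyclobutanone to a ketene and an alkene.

The reactant `O=[C:6]1[CH2:5][CH:7](Cl)[CH2:9]1` has one ring of four carbon atoms, which runs C6, C5, C7, C9 and back to C6. C6 is the carbonyl carbon: it has a double bond to oxygen and single bonds to C5 and C9. C5 and C9 each bear two hydrogens, and each is bonded to both C6 and C7. C7 bears the chlorine and one hydrogen, and it has no bond to C6. Oxygen and chlorine are the only atoms in the molecule besides carbon and hydrogen.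

All four ring bonds take part in the step. Two bonds break: C5-C7 and C9-C6. The remaining two ring bonds stay in place as links, and each gains order: C5-C6 rises to a double bond, and C7-C9 rises to a double bond. The carbon-oxygen bond and the carbon-chlorine bond are absent from the list of changes, and the drawn step moves no hydrogen from one carbon to another.

The ring is gone in the products, which are two separate molecules. The ketene `[CH2:5]=[C:6]=O` has C6 doubly bonded to both oxygen and C5, with C5 as a methylene end. Chloroethene `[CH2:9]=[CH:7]Cl` has the new double bond C7-C9, with the chlorine and one hydrogen on C7 and two hydrogens on C9.

Both barriers count from the reactant at its lowest located minimum, at B3LYP-D3(BJ)/def2-SVP in the gas phase, with geometries and harmonic frequencies of that level; in this class one molecule passes through the saddle point. Vibrations keep half a quantum each even at absolute zero: the zero-point energy; its change on the way to the saddle point goes into the barrier. The barrier goes from 51.4 kcal/mol in electronic energy to 49.2 kcal/mol with zero-point energy: by -2.2 kcal/mol. Over 44 counted reactions of the class: a median of -2.2 kcal/mol, -2.6 kcal/mol to -2.0 kcal/mol for four in five. Taking 2.2 kcal/mol off the electronic barrier of each of these reactions gave the one with zero-point energy to within 0.4 kcal/mol in at least four cases in five: the margin to keep. For this reaction the median correction gives 49.2 kcal/mol, the computed barrier 49.2 kcal/mol: a gap of 0.0 kcal/mol, inside the margin.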